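The groups at the reacting atoms can be read straight off the drawing: `C/[N+:9]([CH2-:8])=[CH:6]/C#N.CC(=O)[C:7](C)=[CH2:2]>>CC(=O)[C@:7]1(C)[CH2:8][N:9](C)[C@@H:6](C#N)[CH2:2]1`. The step drawn here, read from left to right, is a 1,3-dipolar cycloaddition of an azomethine ylide to an alkene. The left side holds two molecules. In the ylide, N9 carries a methyl group and a formal positive charge. It is singly bonded to C8, a methylene end with a formal negative charge, and doubly bonded to C6, a carbon with one hydrogen and a cyano group. The alkene is a ketone: C2 is its methylene end, and C7, the other alkene carbon, carries a methyl group and an acetyl group. The right side holds one molecule, a saturated five-membered ring with one nitrogen in it. C6-C2 forms between the carbon with the cyano group and the methylene end of the alkene. C8-C7 forms between the methylene end of the ylide and the alkene carbon with the acetyl group. C2-C7 drops to a single bond. The carbon-nitrogen double bond of the ylide is drawn single on the product side, and the product has no formal charges. C6 and C7 are drawn as stereocentres in the product. All energies are electronic energies in the gas phase; the geometries come from B3LYP-D3(BJ)/def2-SVP and stay the same at both levels; reaction energies are differences between the separate, relaxed molecules of the two sides. This step's reaction energy reads -55.7 kcal/mol at M06-2X/def2-TZVP and -60.7 kcal/mol at ωB97M-V/def2-TZVP: a shift of -5.0 kcal/mol. In this class, with 449 steps counted, the shift has a median of -4.5 kcal/mol, eight of ten from -5.3 kcal/mol to -3.6 kcal/mol; among those counted, this step lies inside that span. For a further step in this class, the estimate of the reaction energy at ωB97M-V/def2-TZVP is the value at M06-2X/def2-TZVP less 4.5 kcal/mol, give or take 0.9 kcal/mol, that span's farthest reach from its median; the margin is on the shift between the two levels alone, not on how accurate either level is. Applied to this step, the rule turns -55.7 kcal/mol into -60.2 kcal/mol (less 4.5 kcal/mol); at ωB97M-V/def2-TZVP the calculation gives -60.7 kcal/mol; the difference, 0.5 kcal/mol, is inside the margin.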